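`C[N+:7](C)([CH2:5][C:4](Cl)=[CH2:1])[O-:2]`

You have two bonds to deal with, C1-O2 to make and C5-N7 to break, in this reaction: `C[N+:7](C)([CH2:5][C:4](Cl)=[CH2:1])[O-:2]>>C[N:7](C)[O:2][CH2:1][C:4](Cl)=[CH2:5]`. As drawn, from left to right, this step is a [2,3]-Meisenheimer rearrangement of an allylic amine oxide. What do you start from? The reactant is a neutral molecule carrying two formal charges, plus on N7 and minus on O2. N7 also bears two methyl groups. The allyl chain runs from N7 through C5 to C4, and C4 bears a chlorine and the double bond to C1. What do you end with? The product has no formal charges, and in it O2 stands between N7 and C1. Where is the chain attached now? At C1, the terminal carbon of the double bond in the reactant. C1-C4 drops to a single bond and C4-C5 rises to a double bond. C5, which held the nitrogen, is now a methylene end. Everything here is at B3LYP-D3(BJ)/def2-SVP in the gas phase, the geometries and harmonic frequencies too; the class is one in which one molecule becomes another; each reaction energy is the difference between the reactant and the product, each at its lowest located minimum: what the product side has, less what the reactant side has; for the free energies every species is an ideal gas at 1 atm and 298.15 K; the entropy term is minus the temperature times the change of entropy, product side less reactant side, a plus sign for entropy lost. In electronic energy the reaction energy is -17.3 kcal/mol, in free energy -18.6 kcal/mol: this step's correction comes to -1.3 kcal/mol. -1.2 kcal/mol is the entropy term by itself: with the count of molecules unchanged, translation carries over and rotation nearly so; what is left of the correction, -0.1 kcal/mol, is zero-point energy and thermal enthalpy. Whatever the class, over 17,607 computed steps in which one molecule becomes another, the largest with 26 non-hydrogen atoms, the correction has a median of +0.1 kcal/mol, and four in five lie between -1.6 kcal/mol and +3.1 kcal/mol; without a class to go by, the rule by the count of molecules gives the estimate: the electronic reaction energy itself, with a margin of 3.0 kcal/mol. Counting this class alone, 91 steps give a median correction of -1.8 kcal/mol, four in five between -2.5 kcal/mol and -1.0 kcal/mol; this step lies inside that range. The class's own rule puts the reaction energy in free energy of a further step of the class at its electronic reaction energy less 1.8 kcal/mol, margin 0.8 kcal/mol, the greatest distance from the median inside that range; at least four in five of the counted steps lie within it; what the margin covers is the correction's spread, not the error of a reaction energy. This step by the count of molecules: -17.3 kcal/mol unchanged, against -18.6 kcal/mol from the calculation, a gap of 1.3 kcal/mol, inside the count's margin of 3.0 kcal/mol. By the class's rule the estimate is -17.3 kcal/mol less 1.8 kcal/mol, or -19.1 kcal/mol: a gap of 0.5 kcal/mol to the computed -18.6 kcal/mol, inside that rule's margin of 0.8 kcal/mol; of the two the class's rule lands nearer.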